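`CS[C:4](=[S:1])[O:3][C@@:2](C)(C(F)(F)F)[CH3:9]`

The bond H9-S1 has to be made and the bonds H9-C9 and C2-O3 have to be broken in the reaction `CS[C:4](=[S:1])[O:3][C@@:2](C)(C(F)(F)F)[CH3:9]>>CS[C:4]([SH:1])=[O:3].C[C:2](C(F)(F)F)=[CH2:9]`. As drawn, from left to right, this step is a Chugaev elimination. One molecule, `CS[C:4](=[S:1])[O:3][C:2](C)([CH3:9])C(F)(F)F`, holds all the reacting atoms, and no second reagent appears in the equation. The carbon C4 bears three groups: a methylthio group, the sulfur S1 by a double bond and the oxygen O3 by a single bond. O3 links C4 to C2, a carbon that carries no hydrogen of its own. C2 bears three further carbons: a methyl group, a trifluoromethyl group and the methyl carbon C9. H9 is one of the three hydrogens on C9. The sulfur that takes up H9 is S1, and it stands on C4, two bonds away from O3. The drawn chain from S1 through C4, O3, C2 and C9 to H9 counts six atoms, and at the saddle point these reacting atoms form a ring of six atoms. The methylthio group on C4 and the methyl and trifluoromethyl groups on C2 are spectators in the bond changes as drawn. H9-C9 breaks, H9-S1 forms and C2-O3 breaks. C9-C2 rises to a double bond, O3-C4 rises to a double bond, and C4-S1 drops to a single bond. Two molecules result: `CS[C:4](=[O:3])[SH:1]`, in which S1 now bears the former H9 and O3 is a carbonyl oxygen, and the alkene `[CH2:9]=[C:2](C)C(F)(F)F`, in which C9 is a methylene end. On geometries from B3LYP-D3(BJ)/def2-SVP throughout: electronic energies in the gas phase, with barriers from the reactant at its lowest located minimum. -0.2 kcal/mol: by so much this step's barrier moves from B3LYP/def2-SVP, 33.3 kcal/mol, to B3LYP-D3(BJ)/def2-SVP, 33.1 kcal/mol. Its class, 105 steps computed alike, has a median of -0.4 kcal/mol for that change, with eight of ten from -1.7 kcal/mol to +0.7 kcal/mol: this step lies inside that span. The class's median move, -0.4 kcal/mol, is small: what counts on a next step of this class computed alike is the allowance: the barrier at B3LYP/def2-SVP with the median added came within 1.3 kcal/mol of the barrier at B3LYP-D3(BJ)/def2-SVP in eight of ten or more of these steps. On this step itself 33.3 kcal/mol with the median added gives 32.9 kcal/mol, 0.2 kcal/mol from the 33.1 kcal/mol at B3LYP-D3(BJ)/def2-SVP: within that allowance; without the median added the miss is 0.2 kcal/mol; this step is itself among the 105 steps counted.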